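Start with the groups at the reacting atoms, and for that you need the drawing in front of you: `CC(=O)[C:9]#[N+:6][S-:2].O=S(=O)(c1ccc(Cl)cc1)[C:8]#[N:4]>>CC(=O)[c:9]1[n:6][s:2][c:8](S(=O)(=O)c2ccc(Cl)cc2)[n:4]1`. The step drawn here, read from left to right, is a 1,3-dipolar cycloaddition of a nitrile sulfide to a nitrile. What sits on C9? An acetyl group, with its carbonyl carbon bonded straight to C9, and on its other side C9 is joined by a triple bond to N6. N6 carries a formal positive charge and S2, at the end of the chain, a formal negative one; S2 bears no substituent. Now turn to the second molecule, a sulfonyl cyanide. Its C8 is joined by a triple bond to N4, a terminal nitrogen, and C8 carries the sulfonyl group: that sulfur has two oxygens on it and a benzene ring with a chlorine para to the sulfur. What stands on the right? One molecule, a thiadiazole: a five-membered ring of two carbons, two nitrogens and one sulfur, with no formal charges drawn. Read round it and you meet C9, N6, S2, C8, N4, and then C9 again. Which bonds are new? Two of them: C9-N4 forms, and S2-C8 forms. Which are gone? None of the atom pairs bonded on the left comes apart. C9-N6 and N4-C8, drawn as triple bonds on the left, are ring bonds on the right, each one double when you write the ring with alternating bonds. The geometries come from B3LYP-D3(BJ)/def2-SVP and stay the same at both levels; the energies are electronic, in the gas phase; a reaction energy is the difference between the separate, relaxed molecules of the two sides. The reaction energy of this step is -54.2 kcal/mol at B3LYP/def2-SVP, -62.1 kcal/mol at B3LYP-D3(BJ)/def2-SVP: the reaction energy shifts by -7.9 kcal/mol. Within the class, over 61 counted steps, the same change of level shifts the reaction energy by -7.0 kcal/mol in the median, by -7.8 kcal/mol to -5.9 kcal/mol in eight of ten; this step, one of those counted, lies under that span. For a further step in this class, take 7.0 kcal/mol off the value at B3LYP/def2-SVP, and the result estimates that step's reaction energy at B3LYP-D3(BJ)/def2-SVP, give or take 1.1 kcal/mol (how far that span reaches from its median); that margin is on the change of level alone. For this step the rule yields -54.2 kcal/mol less 7.0 kcal/mol, that is -61.2 kcal/mol; the calculation at B3LYP-D3(BJ)/def2-SVP has -62.1 kcal/mol; the two values lie 0.9 kcal/mol apart, inside the margin; since the margin is the span's longer side, a step beyond the end nearer the median can still lie inside it.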